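`[Pd:4]<-1(<-[P:5](C)(C)C)([Br:6])([c:1]2c(cccc2)N2CCN(CC2)Cc2oc(CCl)cc(c2O)=O)<-[CH2:2]=[CH2:3]1`

Next to palladium Pd4 you find an aryl ring, bonded through C1, and the ethene C2-C3. Here is the step, drawn from start to end: `[Pd:4]<-1(<-[P:5](C)(C)C)([Br:6])([c:1]2c(cccc2)N2CCN(CC2)Cc2oc(CCl)cc(c2O)=O)<-[CH2:2]=[CH2:3]1>>[Pd:4]1<-2(<-[P:5](C)(C)C)([Br:6])<-[cH]3cccc([c:1]23[CH2:3][CH2:2]1)N1CCN(Cc2c(c(cc(o2)CCl)=O)O)CC1`

Arrows in the drawing mark ligand atoms that lend electrons to the metal, and neighbouring carbons with arrows are held side-on as one unit. The ligands on Pd4 at the start include trimethylphosphine and bromide. Both energies and geometries were taken from the neural network potential OrbMol v2.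

Now take the aryl ring in your hands. At the carbon beside C1 sits a piperazine, and its other nitrogen carries a methylene group tied to a hydroxypyranone with a chloromethyl group. That whole tail stays the same from start to end, and the action lies at the metal.

What kind of step is this? What happens here is the shift of an aryl carbon from palladium to a bound alkene. Which bonds are in play? As drawn, C1-C3 forms, Pd4-C3 breaks, Pd4-C1 loosens and C2-C3 drops to a single bond. In the end drawing C3 sits on C1 and C2 stays on Pd4, with the old ethene now a bridge between the metal and the ring.

What does the drawing leave open? Is the ethene upright before it moves? The alkene starts near the plane of the other ligands, so no turn from an upright form is in the barrier. Which groups stand opposite each other on the metal? On Pd4, C1 lies opposite Br6 at the start and C2 opposite P5 at the end, and no rearranged form was computed. And where does the aryl ring go once C3 has reached it? The ring that moved stays on Pd4 at the end, side-on through C1 and its neighbour.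

Let us walk the path now, watching the new bond first. C1-C3 is 2.77 Å at the outset, 1.94 Å at the top and 1.52 Å at the finish. The bond that the ring keeps to the metal comes next. At the outset Pd4-C1 is 2.03 Å, at the top 2.13 Å. Then take the bond that goes. Pd4-C3 goes from 2.38 Å at the outset to 2.42 Å at the top and to 2.73 Å at the finish. The old ethene tells its own story. At the outset C2-C3 is 1.35 Å, at the top 1.43 Å, at the finish 1.52 Å. And the carbon that stays on the metal? Pd4-C2 runs from 2.08 Å at the top to 2.04 Å at the finish. Look last at the ligands you met at the start. At the top Pd4-P5 reads 2.32 Å; it is 2.26 Å at the outset and 2.42 Å at the finish. At the top Pd4-Br6 measures 2.47 Å; it is 2.54 Å at the outset and 2.45 Å at the finish.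

Now turn to the energies. OrbMol v2 approximates ωB97M-V/def2-TZVPD, and a small network trained at that level on similar steps corrected its electronic energies. Zero-point energy is left out of the electronic energies. Gas-phase electronic energy is meant, measured from the first minimum, where nothing else is named.

How steep is the climb? The step asks for a barrier of 19.3 kcal/mol in electronic energy.

The barrier is that of a single starting conformer.

You can also quote a barrier that comes to 21.7 kcal/mol in electronic energy for the way back. Counted from the start, the final form is 2.4 kcal/mol lower in electronic energy.

Thermal terms stem from the potential without the correction.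

What about the full thermal picture? This step carries a free energy barrier of 21.7 kcal/mol at 298 K and one atmosphere (low modes treated after Grimme). The free energy of the step at 298 K comes to -0.9 kcal/mol.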